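`[N-:1]=[N+:4]=[O:9].CC(C)N1C(=O)[CH:5]=[CH:2]C1=O`

Each of the two alkene carbons of the maleimide, C5 and C2, bears one hydrogen and one carbonyl group. The two carbonyl carbons are joined through the ring nitrogen, and that nitrogen carries an isopropyl group. The other partner has no substituent at all: it is a chain of three atoms, N1, N4 and O9, with a formal negative charge on N1, a formal positive charge on N4, and double bonds drawn at N1-N4 and N4-O9. The step as drawn is `[N-:1]=[N+:4]=[O:9].CC(C)N1C(=O)[CH:5]=[CH:2]C1=O>>CC(C)N1C(=O)[C@@H:5]2[O:9][N:4]=[N:1][C@@H:2]2C1=O`.

As drawn, from left to right, this step is a 1,3-dipolar cycloaddition of nitrous oxide to an alkene.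

Which end of the chain goes to which alkene carbon? The maleimide is symmetric as drawn, so C5 and C2 are alike in the reactant, and the labels alone tell them apart. Two bonds form, one at each end of the chain: O9-C5 and N1-C2. The central atom, N4, takes on no new partner.

What becomes of the bonds already present? C5-C2 drops to a single bond, and O9-N4 drops to a single bond. N1-N4 is drawn double on both sides of the arrow. No bond of the carbonyl groups or of the isopropyl group changes.

What is new in the product? A five-membered ring of O9, N4, N1, C2 and C5 now shares the C5-C2 bond with the ring of the maleimide, and the formal charges are gone. C5 now bears oxygen, C2 bears nitrogen, and each still carries its hydrogen and its carbonyl group.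

Gas phase, electronic energies, barriers from the separated molecules; the geometries come from B3LYP-D3(BJ)/def2-SVP.

32.2 kcal/mol at M06-2X/def2-TZVP, 29.1 kcal/mol at ωB97M-V/def2-TZVP: this step's barrier moves by -3.1 kcal/mol between the two. Eight of ten of the 75 steps of its class computed alike show a move between -3.5 kcal/mol and -2.7 kcal/mol, with a median of -3.1 kcal/mol: this step lies inside that span. A next step of this class computed alike: its barrier at M06-2X/def2-TZVP plus the class's median, give or take 0.4 kcal/mol, is what to expect at ωB97M-V/def2-TZVP: it held in eight of ten or more of these steps. On this step itself 32.2 kcal/mol with the median added gives 29.1 kcal/mol, 0.0 kcal/mol from the 29.1 kcal/mol at ωB97M-V/def2-TZVP: within that allowance; taken as it is, the barrier at M06-2X/def2-TZVP misses that at ωB97M-V/def2-TZVP by 3.1 kcal/mol; this step is itself among the 75 steps counted.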